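`C[O:5][C@H:9](C)[CH2:2][OH:3]`

A ring of four atoms, C9, O5, C2 and O3, is the seat of the bond changes at the saddle point of the reaction `C[O:5][C@H:9](C)[CH2:2][OH:3]>>C[O:5][CH2:2][C@H:9](C)[OH:3]`. Sorted by what happens to the bonds, this step stands with steps that start from one molecule, from two public data sets, recomputed at one level, in which likewise two carbon-oxygen bonds form and two carbon-oxygen bonds break. Of a structure only the changing bonds, and which of them have an atom in common, decide on membership; 9 non-hydrogen atoms is the largest member's size. The reactant is a saturated chain of three carbons that carries two oxygen substituents on neighbouring carbons. C9 is its secondary carbon: a stereocentre, drawn with a defined configuration, that bears a hydrogen, a methyl group and the ether oxygen O5, and is bonded to C2. C2 is a methylene carbon with two hydrogens and the hydroxyl oxygen O3. O5 carries a methyl group on its other side, and O3 carries a hydrogen. At the secondary carbon, C9-O5 breaks and C9-O3 forms. At the methylene carbon, C2-O3 breaks and C2-O5 forms. The product is the isomer with the two oxygens on exchanged carbons: O5 is now an ether oxygen between its methyl group and C2, and O3 is the oxygen of a secondary alcohol on C9, which also bears the hydrogen and the methyl group. The two barriers told here count from the minimum at the reactant end of the path; in this class one molecule passes through the saddle point; all at B3LYP-D3(BJ)/def2-SVP in the gas phase, the geometries and harmonic frequencies too. Vibrations keep half a quantum each even at absolute zero: the zero-point energy; its change on the way to the saddle point goes into the barrier. A correction of -3.9 kcal/mol leads from this step's barrier of 84.1 kcal/mol in electronic energy to 80.2 kcal/mol with zero-point energy. 127 of this class's steps give a median correction of -3.4 kcal/mol; their middle four fifths span -4.2 kcal/mol to -2.8 kcal/mol; the step told here lies inside that range. With 3.4 kcal/mol taken off, the electronic barrier met the barrier with zero-point energy within 0.8 kcal/mol in at least four of five counted steps; the same serves for a further step of the class. Applied here the rule yields 80.7 kcal/mol, the calculation 80.2 kcal/mol; that leaves 0.5 kcal/mol, which is inside the margin.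

How often such an estimate holds was counted on some computed cases of the class; for further cases it may hold less often.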